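On the left of `COC(=O)c1ccc(-c2ccc[c:3]([N+:7]#[C-:4])c2)cc1>>COC(=O)c1ccc(-c2ccc[c:3]([C:4]#[N:7])c2)cc1`, the reacting ring carbon C3 carries the isocyano group, attached through its nitrogen N7, and C4 is the outer atom of that group.

The step drawn here, read from left to right, is a rearrangement of an isocyanide to a nitrile.

The left side holds one molecule, made of two benzene rings joined by a single bond. The ring that bears C3 has its link to the second ring in the meta position relative to C3, so the nearest substituent on that ring is the second ring itself. The second ring carries a methyl ester para to the link, which puts the ester group several bonds away from the reacting atoms. Within the isocyano group, a triple bond joins N7 and C4, N7 bears a formal plus charge, and C4 bears a formal minus charge. Neither atom carries a hydrogen.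

The right side also holds one molecule, an isomer of the left one, built from the very same atoms. Here C3 carries the cyano group, attached through its carbon C4, and N7 is the outer atom. A triple bond joins C4 and N7 on this side too, and neither atom bears a formal charge. Both bond changes fall on the ring carbon C3, which has a single bond to nitrogen on the left and a single bond to carbon on the right. On the product side, the new bond is C3-C4, which forms in this step. The bond that is gone is C3-N7, which breaks in the same step.

A reaction energy here is the product side's energy less the reactant side's, taken between the reactant and the product, each at its lowest located minimum; the geometries, the harmonic frequencies and the energies all come from one level, B3LYP-D3(BJ)/def2-SVP in the gas phase; in this class one molecule becomes another; each species counts as an ideal gas at 1 atm, 298.15 K. The electronic reaction energy of this step, -19.2 kcal/mol, becomes -18.7 kcal/mol in free energy: the correction amounts to +0.5 kcal/mol. By itself the entropy term is +0.1 kcal/mol: no molecule is gained or lost, so little free motion is traded for vibration or back; the rest of the correction, +0.4 kcal/mol, is zero-point energy and thermal enthalpy. For the 14,077 computed steps of whatever class in which one molecule becomes another, the largest with 26 non-hydrogen atoms, the middle one of the corrections is 0.0 kcal/mol; four in five stay between -1.7 kcal/mol and +2.8 kcal/mol; for any such step of a class not counted here the electronic reaction energy stands as the estimate; margin 2.8 kcal/mol. The 192 steps counted for this class have their median correction at +0.4 kcal/mol, and four in five of the corrections lie between +0.1 kcal/mol and +0.5 kcal/mol; this step's own correction lies at the upper end of that range. For a further step of the class: add 0.4 kcal/mol to its electronic reaction energy to obtain the one in free energy; margin 0.3 kcal/mol, as far as that range reaches from the median; a margin here is on the correction alone, not on the reaction energy's own accuracy. On this step the coarser rule adds nothing: -19.2 kcal/mol against -18.7 kcal/mol computed, 0.5 kcal/mol apart, inside the coarser rule's margin of 2.8 kcal/mol. With the class known, -19.2 kcal/mol plus 0.4 kcal/mol comes to -18.8 kcal/mol, which leaves 0.1 kcal/mol to the computed -18.7 kcal/mol, inside the class's margin of 0.3 kcal/mol; the nearer estimate is the class's.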